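`Cl[C:3]#[N+:2][O-:4].COC(=O)[C:8](C(F)(F)F)=[O:1]>>COC(=O)[C@:8]1(C(F)(F)F)[O:4][N:2]=[C:3](Cl)[O:1]1`

`[CH:3]#[N+:2][O-:4].COC(=O)[C:8](C(F)(F)F)=[O:1]>>COC(=O)[C@:8]1(C(F)(F)F)[O:4][N:2]=[CH:3][O:1]1`

The two reactions drawn here belong to one class: read from left to right, each is a 1,3-dipolar cycloaddition of a nitrile oxide to a carbonyl group.

What stays the same in the chloro member and the hydrogen member is the carbonyl partner, a methyl ester whose neighbouring carbon, C8, is a ketone carbon: C8 carries a double bond to O1, the ester group and a trifluoromethyl group. Also the same is the skeleton of the nitrile oxide: C3 is triple-bonded to N2, and N2 is bonded to O4, with a plus charge on N2 and a minus charge on O4. In both reactions the two ends of this three-atom unit add across the carbonyl group. C3-O1 forms and O4-C8 forms. No bond breaks outright in the drawing. C3-N2 goes from a triple to a double bond, and O1-C8 drops to a single bond. The one group that is changed sits on C3: chlorine in the chloro member, hydrogen in the hydrogen member. C3 is a reacting atom: the changed group stands directly on an atom that takes on a new bond. Each product is a ring of five atoms, running C8, O4, N2, C3, O1, with C3 double-bonded to N2. C8 in the ring keeps the ester group and the trifluoromethyl group, and C3 keeps its chlorine or hydrogen.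

Two barriers that lie 1.0 kcal/mol or less apart count as too close to call; each structure is the one optimised at B3LYP-D3(BJ)/def2-SVP, whatever the level of its energy; the barriers are told in electronic energy, in the gas phase; the zero of both barriers is the separated molecules.

For the chloro member the barrier at M06-2X/def2-TZVP is 6.6 kcal/mol, for the hydrogen member it is 11.4 kcal/mol; the chloro member's is the lower by 4.8 kcal/mol.

The barriers at ωB97M-V/def2-TZVP are 3.1 kcal/mol for the chloro member and 8.9 kcal/mol for the hydrogen member: the chloro member has the lower one, by 5.8 kcal/mol.

Set against M06-2X/def2-TZVP, ωB97M-V/def2-TZVP moves the chloro member's barrier by -3.5 kcal/mol and the hydrogen member's by -2.5 kcal/mol; the gap between the two, counted as the hydrogen member's barrier less the chloro member's, changes from +4.8 kcal/mol to +5.8 kcal/mol, by 1.0 kcal/mol.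

Across 41 counted pairs of 41 reactions in this class, the same change of level moves a barrier by 3.0 kcal/mol in the median and a pair's gap by 0.7 kcal/mol, sizes without sign; eight of ten gaps move by 0.8 kcal/mol or less; counted over the 33 pairs whose gap is called at M06-2X/def2-TZVP: the same order at ωB97M-V/def2-TZVP in 33, the other order in none, too close to call in none; this pair is among those counted.

Turning to a further pair of the class, carry the gap over from M06-2X/def2-TZVP to ωB97M-V/def2-TZVP unchanged and allow 0.8 kcal/mol, which covers eight cases of ten; against a gap's 0.7 kcal/mol, a barrier's own median move is 3.0 kcal/mol: twice as much or more; what is counted is how the change of level carries through a pair, not the error of either level.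

The gap of this pair moves by 1.0 kcal/mol, which lies beyond the 0.8 kcal/mol of eight in ten; the pair's order holds: the chloro member has the lower barrier at M06-2X/def2-TZVP and at ωB97M-V/def2-TZVP.

How often such an estimate holds was counted on some computed cases of the class; for further cases it may hold less often.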